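`C=C[C:1]#[N+:7][O-:3].COC(=O)[C:6]1=[CH:5]CCC1=O`

C6 of the five-membered ring carries the ester group and is bonded to the ketone carbon of the same ring. Its double-bond partner C5 carries one hydrogen and is joined to a ring methylene. The other molecule has a chain of three heavy atoms, C1, N7 and O3, and C1 carries a vinyl group. N7 bears a formal positive charge and O3 a formal negative one.

The reaction as drawn is `C=C[C:1]#[N+:7][O-:3].COC(=O)[C:6]1=[CH:5]CCC1=O>>C=C[C:1]1=[N:7][O:3][C@@:6]2(C(=O)OC)C(=O)CC[C@@H:5]12`. New bonds form at C1-C5 and O3-C6, which closes a ring through C1, N7, O3, C6 and C5. C5-C6 drops to a single bond, and C1-N7 drops from a triple to a double bond.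

As drawn, from left to right, this step is a 1,3-dipolar cycloaddition of a nitrile oxide to an alkene.

What barrier should such a pair have? The forecaster reasoned that the ester and the ketone would doubly activate the ring double bond. It expected a cost at the quaternary carbon that C6 becomes and from the lost conjugation of the ring ketone. The forecaster concluded that the barrier would settle between this activation and that cost. For the overall energy, the forecaster reasoned that turning two pi bonds into two sigma bonds would release energy. It expected partial offsets from lost conjugation in both partners and from the fusion of the two rings.

How high is the climb? The level is ωB97M-V/def2-TZVP//B3LYP-D3(BJ)/def2-SVP in the gas phase and the energies are given in electronic energy, unless something else is named; a barrier is counted from the separated molecules. The calculation finds an 11.4 kcal/mol barrier in electronic energy above the separated molecules at ωB97M-V/def2-TZVP//B3LYP-D3(BJ)/def2-SVP in the gas phase. The blind forecast of 12.5 kcal/mol for the barrier in electronic energy above the separated molecules at ωB97M-V/def2-TZVP//B3LYP-D3(BJ)/def2-SVP in the gas phase was 1.1 kcal/mol too high, which counts as a hit.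

Where else can the count start, and how far apart do the two zeros lie? Counted from the complex of the two partners the barrier in electronic energy at B3LYP-D3(BJ)/def2-SVP in the gas phase is 10.3 kcal/mol higher than counted from the separated molecules. Keep basis-set superposition in mind: with a double-zeta basis, partners that sit close use each other's basis functions, so the complex and the saddle point both come out a few kcal/mol too low relative to the separated molecules.

One more figure belongs to this question. The calculation gives a 19.5 kcal/mol barrier in electronic energy above the complex of the two partners at ωB97M-V/def2-TZVP//B3LYP-D3(BJ)/def2-SVP in the gas phase.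

What happens when the geometries stay and the method changes? The barrier in electronic energy above the separated molecules in the gas phase, always with the saddle point and the minima on both sides as optimised at B3LYP-D3(BJ)/def2-SVP, comes to 5.7 kcal/mol at B3LYP-D3(BJ)/def2-SVP, 5.0 kcal/mol at B3LYP-D3(BJ)/6-31G(d), 9.4 kcal/mol at B3LYP-D3(BJ)/def2-TZVP, 12.0 kcal/mol at M06-2X/6-311+G(d,p) and 11.4 kcal/mol at ωB97M-V/def2-TZVP. Each shift starts from the level on which the geometries were optimised. Going from B3LYP-D3(BJ)/def2-SVP to B3LYP-D3(BJ)/6-31G(d)//B3LYP-D3(BJ)/def2-SVP, in electronic energy in the gas phase, moves the barrier, counted from the separated molecules, by 0.7 kcal/mol, which counts as about the same. Next, going from B3LYP-D3(BJ)/def2-SVP to B3LYP-D3(BJ)/def2-TZVP//B3LYP-D3(BJ)/def2-SVP, in electronic energy in the gas phase, raises the barrier, counted from the separated molecules, by 3.7 kcal/mol. Then, going from B3LYP-D3(BJ)/def2-SVP to M06-2X/6-311+G(d,p)//B3LYP-D3(BJ)/def2-SVP, in electronic energy in the gas phase, raises the barrier, counted from the separated molecules, by 6.3 kcal/mol.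

Where does the step lead? The step has a reaction energy of -35.8 kcal/mol in electronic energy between the minima at the two ends of the path at ωB97M-V/def2-TZVP//B3LYP-D3(BJ)/def2-SVP in the gas phase. It also has a reaction energy of -25.9 kcal/mol in electronic energy between the minima at the two ends of the path at B3LYP-D3(BJ)/def2-SVP in the gas phase. It shows a reaction energy of -43.9 kcal/mol in electronic energy between the separate, relaxed molecules of the two sides at ωB97M-V/def2-TZVP//B3LYP-D3(BJ)/def2-SVP in the gas phase. As for the overall energy, the blind forecast of -44.0 kcal/mol for the reaction energy in electronic energy between the separate, relaxed molecules of the two sides at ωB97M-V/def2-TZVP//B3LYP-D3(BJ)/def2-SVP in the gas phase was 0.1 kcal/mol too low, which counts as a hit.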